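In `O=C(C(F)(F)F)[C:5](/[CH:3]=[CH:4]\[CH:2]=[CH2:1])=[CH2:9]>>O=C(C(F)(F)F)[C:5]1=[CH:3][CH:4]=[CH:2][CH2:1][CH2:9]1`, the trifluoroacetyl group stands on C5, an internal carbon of the chain that also carries the methylene end C9, and the other five chain carbons bear hydrogen alone. Reading along the chain, the atoms run C1, C2, C4, C3, C5, C9; the double bonds are C1-C2, C4-C3 and C5-C9, joined by the single bonds C2-C4 and C3-C5. The skeleton is a hexatriene, six carbons with three alternating double bonds, and the ketone carbonyl stands outside that chain, attached at C5. C4-C3, the central double bond, is drawn cis, with C2 and C5 on the same side of it. The two chain ends, C1 and C9, are both methylene carbons. C9 is bonded to C5, which puts the carbonyl carbon two bonds from C9; C1 is bonded to C2, which bears hydrogen alone.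

In the product `O=C([C:5]1=[CH:3][CH:4]=[CH:2][CH2:1][CH2:9]1)C(F)(F)F` the same six carbons form a six-membered ring, closed by a new bond between the two ends. C1-C9 forms. C1-C2 drops to a single bond, C4-C3 drops to a single bond and C5-C9 drops to a single bond; C2-C4 rises to a double bond and C3-C5 rises to a double bond. C1 and C9 are now ring methylene carbons, and C5 keeps the trifluoroacetyl group while carrying a ring double bond to C3. No atom leaves, none arrives and no hydrogen moves: reactant and product are isomers, and the step is an electrocyclic ring closure in which one new carbon-carbon bond forms and five others change their order. The ketone's carbon-oxygen bond and the trifluoromethyl group stand unchanged on both sides as drawn. How high is the barrier to this closure?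

No structure was relaxed in a solvent: each number there rests on single points at the gas-phase geometries and is set against the gas phase; energies are electronic, at B3LYP-D3(BJ)/def2-SVP, the barrier counted from the minimum at the reactant end of the path; 0.5 kcal/mol or less counts as about the same. In the calculation, the ring closure has a barrier of 15.9 kcal/mol in the gas phase. For acetonitrile, the conductor-like model lowers the barrier by 0.9 kcal/mol; SMD lowers it by 1.3 kcal/mol. For toluene, the conductor-like model lowers the barrier by 0.4 kcal/mol; SMD lowers it by 1.0 kcal/mol: the first counts as about the same as in the gas phase. Between the two solvents in the conductor-like model the barrier differs by 0.5 kcal/mol, which counts as about the same. C5 bears the trifluoroacetyl group at both ends of the path. The charges are IAO charges. The labelled atoms are the six chain carbons C1, C2, C3, C4, C5 and C9 as drawn, and the bonds that change at them are C1-C9, C2-C4, C3-C5, C1-C2, C4-C3 and C5-C9. The labelled atoms bear about as much charge, whatever its sign, at the transition state as at the reactant end of the path. Take 100 steps computed alike whose labelled atoms bear about as much charge, signs aside, at the transition state: acetonitrile in the conductor-like model lowers the barrier in 51 of them, leaves it about the same in 33 and raises it in 16; this step is among the 51 with the lower barrier; in SMD acetonitrile lowers this step's barrier.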